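What happens, bond by bond, when this azide meets this alkyne?

Good question, and the place to begin is the drawing: `N#Cc1ccc([N:6]=[N+:5]=[N-:1])cc1.CC(=O)[C:4]#[CH:8]>>CC(=O)[c:4]1[n:1][n:5][n:6](-c2ccc(C#N)cc2)[cH:8]1`. Read the azide from its substituted end. N6 carries a benzene ring, and that ring bears a cyano group. N5 stands in the middle of the chain of three nitrogens and has the formal positive charge as drawn. N1 is the terminal nitrogen, with the formal negative charge and with no substituent at all. Now the alkyne. C4 carries an acetyl group, whose carbonyl carbon is bonded straight to it. C8, at the other end of the triple bond, carries a hydrogen. So each partner has two different ends. In the product, N6 is bonded to C8 and N1 is bonded to C4. Two bonds form: N6-C8 and N1-C4. The acetyl group stays on C4, the benzene ring stays on N6, and the cyano group is untouched. The product holds a five-membered ring.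

As drawn, from left to right, this step is a 1,3-dipolar cycloaddition of an azide to an alkyne.

Two conventions apply from here on: unless something else is named, barriers are counted from the complex of the two partners and given in electronic energy, in the gas phase, at B3LYP-D3(BJ)/def2-SVP, and bond orders are Wiberg bond orders in the IAO basis.

Now walk along the path from the reactant end. The atoms to watch are N6 and C8 on one side and N1 and C4 on the other. At 3% of the stretch of the path in which the bonds change, the electronic energy at B3LYP-D3(BJ)/def2-SVP in the gas phase is 14.1 kcal/mol above the complex of the two partners, with N6-C8 at 2.41 Å (bond order 0.09), N1-C4 at 2.60 Å (0.06).

Where on the path does the transition state lie? The transition state comes at 33% of the stretch of the path in which the bonds change.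

Stop there and look at N6-C8 and N1-C4 again. At 33% of the stretch of the path in which the bonds change, the electronic energy at B3LYP-D3(BJ)/def2-SVP in the gas phase is 20.3 kcal/mol above the complex of the two partners, with N6-C8 at 2.13 Å (bond order 0.30), N1-C4 at 2.22 Å (0.27). At this saddle point the calculation arrives at a barrier of 20.3 kcal/mol at B3LYP-D3(BJ)/def2-SVP in the gas phase, in electronic energy, above the complex of the two partners. Right beside it stands a barrier of 24.0 kcal/mol at ωB97M-V/def2-TZVP//B3LYP-D3(BJ)/def2-SVP in the gas phase, in electronic energy, above the complex of the two partners.

How far have the two forming bonds come at the transition state? At the transition state the two forming bonds stand, on average, at 22% of their change in bond order; under 40% counts as early and over 60% as late, so it is early; the per cent of the stretch measures something else, the place on the way. And which of N6-C8 and N1-C4 has come further there? N6-C8 and N1-C4 are about equally far along at the transition state.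

Now take the stretch as a whole. Do N6-C8 and N1-C4 change together or one after the other? Along the path N6-C8 and N1-C4 change together. By what point on the stretch has each bond made half of its change? N6-C8 has made half of its change by 57% of the stretch of the path in which the bonds change, and N1-C4 has made half of its change by 58% of that stretch. The path runs in one stage.

In the calculation, at 33% of the stretch of the path in which the bonds change, the path is not yet at its end: the energy there lies 88.2 kcal/mol above the minimum at the product end of the path. The calculation finds a -67.9 kcal/mol reaction energy at B3LYP-D3(BJ)/def2-SVP in the gas phase, in electronic energy, between the minima at the two ends of the path.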